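As a bench chemist I start with the ring of atoms in which the bonds change, and I read it off the reaction `CS/[CH:9]=[CH:2]/[CH:7]=[CH2:3].C1CC([CH:1]=[O:4])C1>>CS[C@@H:9]1[CH:2]=[CH:7][CH2:3][C@@H:1](C2CCC2)[O:4]1`. At the transition state the reacting atoms form a ring of six: C9, C2, C7 and C3 from the diene `C=C/C=C/SC`, and C1 and O4 from the aldehyde `O=CC1CCC1`. This transition state is exo. The step drawn here, read from left to right, is a hetero-Diels-Alder reaction of a diene with a heterodienophile.

Two bonds form. C3-C1 is a new bond between the methylene end of the diene and the carbonyl carbon, which carries the cyclobutyl group. C9-O4 is a new bond between the carbonyl oxygen and the carbon that carries the methylthio group. C7-C2 rises to a double bond, while C3-C7, C2-C9 and C1-O4 each drop to a single bond, and the product is `CS[C@@H]1C=CC[C@@H](C2CCC2)O1`.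

The saddle point and the minima on both sides were optimised at B3LYP-D3(BJ)/def2-SVP in the gas phase. The other two levels are single points on those geometries. How high is the barrier at each level, and how far apart do the numbers lie? What does the whole step release at each level?

Unless something else is named, barriers are counted from the separated molecules and given in electronic energy, in the gas phase, at B3LYP-D3(BJ)/def2-SVP. The starting figure for this step is a 17.3 kcal/mol barrier in electronic energy above the separated molecules at B3LYP-D3(BJ)/def2-SVP in the gas phase. The first single point gives a 17.2 kcal/mol barrier in electronic energy above the separated molecules at PBE0-D3(BJ)/def2-TZVP//B3LYP-D3(BJ)/def2-SVP in the gas phase. The second brings a 20.4 kcal/mol barrier in electronic energy above the separated molecules at ωB97X-D/def2-SVP//B3LYP-D3(BJ)/def2-SVP in the gas phase.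

Now the balance between the two ends of the step. The calculation starts with a -30.3 kcal/mol reaction energy in electronic energy between the separate, relaxed molecules of the two sides at B3LYP-D3(BJ)/def2-SVP in the gas phase. Next comes a -31.5 kcal/mol reaction energy in electronic energy between the separate, relaxed molecules of the two sides at PBE0-D3(BJ)/def2-TZVP//B3LYP-D3(BJ)/def2-SVP in the gas phase. The remaining single point gives a -35.9 kcal/mol reaction energy in electronic energy between the separate, relaxed molecules of the two sides at ωB97X-D/def2-SVP//B3LYP-D3(BJ)/def2-SVP in the gas phase.

Back to the barrier, which is the number a chemist planning this ring closure reads first, set each time against the level of the geometry. For the first single point, going from B3LYP-D3(BJ)/def2-SVP to PBE0-D3(BJ)/def2-TZVP//B3LYP-D3(BJ)/def2-SVP, in electronic energy in the gas phase, moves the barrier, counted from the separated molecules, by 0.1 kcal/mol: the two values count as about the same. For the second, going from B3LYP-D3(BJ)/def2-SVP to ωB97X-D/def2-SVP//B3LYP-D3(BJ)/def2-SVP, in electronic energy in the gas phase, raises the barrier, counted from the separated molecules, by 3.1 kcal/mol.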